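The labels in `C[C:9](C)=[CH2:3].C[NH:6][CH2:7]C>>C/[N:6]=[CH:7]/C.C[CH:9](C)[CH3:3]` name the bonds to be made and broken: C9-H7 and C3-H6 form, H7-C7 and H6-N6 break. What changes in this step is this: two carbon-hydrogen bonds form, a carbon-hydrogen bond breaks, a hydrogen-nitrogen bond breaks, a carbon-nitrogen single bond becomes a double bond and a carbon-carbon double bond becomes a single bond; the class of this step holds steps that start from two molecules, taken from a public data set and computed anew, that share one pattern of such changes with it. In the steps of one class the same bonds change and the same ones share an atom; the members have at most 10 non-hydrogen atoms. The alkene is isobutene: C9 bears two methyl groups and is doubly bonded to C3, a methylene end. The other molecule is a secondary amine, ethylmethylamine. Its N6 bears a methyl group, H6 and C7; C7 bears a methyl group, H7 and one further hydrogen. The two hydrogens that leave the amine stand on neighbouring atoms, N6 and C7, and they arrive on neighbouring atoms, C3 and C9. At the saddle point the reacting atoms C9, C3, H6, N6, C7 and H7 form a ring of six atoms. In the same step C7-N6 rises to a double bond and C9-C3 drops to a single bond. The new imine, `C/[CH:7]=[N:6]/C`, has a methyl group on N6 and, on C7, a methyl group and the remaining hydrogen, with the two methyl groups drawn on opposite sides of the double bond. The alkane `C[CH:9](C)[CH3:3]`, isobutane, has the former H7 on C9 and the former H6 on C3, which is now a methyl group. Geometries from B3LYP-D3(BJ)/def2-SVP; on them electronic energies in the gas phase, barriers from the separated molecules. 43.5 kcal/mol at M06-2X/def2-TZVP, 44.0 kcal/mol at ωB97M-V/def2-TZVP: this step's barrier moves by +0.5 kcal/mol between the two. That move has a median of +0.6 kcal/mol in its class (62 steps computed alike) and runs from -0.1 kcal/mol to +1.1 kcal/mol in eight of ten: this step lies inside that span. The class moves by +0.6 kcal/mol in the median, by less than its allowance; on a single step the median may help or not; what carries over to a next step computed alike is the barrier at M06-2X/def2-TZVP plus the class's median, with an allowance of 0.7 kcal/mol, as an estimate of the barrier at ωB97M-V/def2-TZVP: it held in eight of ten or more of these steps. With nothing added this step's barriers at M06-2X/def2-TZVP and at ωB97M-V/def2-TZVP lie 0.5 kcal/mol apart; the sum with the median, 44.1 kcal/mol, is 0.1 kcal/mol off, within the allowance. This step is one of the 62 steps counted.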